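Which bonds change in the step `C[C@@H:3]1[O:6][C:5](=O)[CH2:8][CH:9]=[C:2]1Oc1ccccc1>>C/[CH:3]=[C:2](\Oc1ccccc1)[CH:9]=[CH2:8].O=[C:5]=[O:6]`, and what does each reacting atom carry? The step drawn here, read from left to right, is a retro-hetero-Diels-Alder loss of carbon dioxide from a 3,6-dihydro-2-pyranone to a diene. The two bonds to break are C8-C5 and C3-O6. What has to be made are double bonds on links already drawn: C8-C9 rises to a double bond, C2-C3 rises to a double bond and O6-C5 rises to a double bond, while C9-C2 drops to a single bond. The reactant is a six-membered lactone with the ring atoms C3, O6, C5, C8, C9 and C2 in that sequence. C5 is the carbonyl carbon, and O6 is the ring oxygen bonded to it. C8 is a methylene carbon between C5 and C9. C9 carries one hydrogen and is doubly bonded to C2, which carries a phenoxy group through its oxygen. C3 is a stereocentre with a methyl group and one hydrogen. The products are carbon dioxide, built from C5, O6 and the carbonyl oxygen, and an open-chain diene with C8 as its terminal methylene. The stereocentre at C3 is gone in the diene, and the drawing places the methyl group cis to the phenoxy oxygen across C2-C3. The structures are the gas-phase ones throughout, and a solvent model is laid on them in single-point calculations; a barrier is counted from the reactant at its lowest located minimum; barriers are told in electronic energy, at B3LYP-D3(BJ)/def2-SVP. This step has a barrier of 35.8 kcal/mol in the gas phase and one of 33.2 kcal/mol in a conductor-like polarizable continuum model of acetonitrile; that makes a shift of -2.6 kcal/mol. With 493 steps of this class counted, this change of medium moves the barrier by -2.4 kcal/mol in the median; -4.2 kcal/mol to -0.8 kcal/mol covers eight of ten steps; this step is one of the counted; it lies within that span. For a further step that belongs to this class, its barrier in the gas phase less 2.4 kcal/mol stands for the one in the conductor-like model of acetonitrile, in most cases within 1.8 kcal/mol, the span's greatest distance from the median; the margin tells how well the one medium's barrier can stand in for the other's, nothing on the continuum model's accuracy; more than half of the median shift is margin here (1.8 kcal/mol of 2.4 kcal/mol): the direction carries to a further step, the size much less so. Worked through for this step, 35.8 kcal/mol less 2.4 kcal/mol equals 33.4 kcal/mol; computed in the conductor-like model of acetonitrile, the barrier is 33.2 kcal/mol; the gap, 0.2 kcal/mol, lies inside the margin; without the 2.4 kcal/mol of the rule the gap is 2.6 kcal/mol.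

How often such an estimate holds was counted on some computed cases of the class; for further cases it may hold less often.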